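`[CH2:8]=[S+:3][O-:9].C/[CH:4]=[CH:1]\CO>>C[C@@H:4]1[O:9][S:3][CH2:8][C@@H:1]1CO`

`[CH2:8]=[S+:3][O-:9].C/[CH:4]=[CH:1]\c1cccc([N+](=O)[O-])c1>>C[C@H:4]1[O:9][S:3][CH2:8][C@H:1]1c1cccc([N+](=O)[O-])c1`

The two reactions shown share their class: either one, taken from left to right as drawn, is a 1,3-dipolar cycloaddition of a sulfine (a thiocarbonyl oxide) to an alkene.

The left-hand side of both the hydroxymethyl member and the 3-nitrophenyl member holds the sulfine, in which the methylene carbon C8 is double-bonded to S3, and S3, with a positive formal charge, is bonded to O9, with a negative formal charge. Beside it stands an alkene with a carbon-carbon double bond between C1 and C4, and C4 carries a methyl group. The right-hand side of each member is a single uncharged molecule, a saturated five-membered ring running C4, O9, S3, C8, C1 and back to C4. Two bonds form, C8-C1 and O9-C4. C8-S3 drops to a single bond, and C1-C4 drops to a single bond. No pair of atoms bonded on the left-hand side is parted on the right-hand side, and the formal charges on S3 and O9 are gone. The one group that is changed stands on C1, an atom whose bonds change, on both sides of each reaction. In the hydroxymethyl member, C1 carries a methylene carbon bearing a hydroxyl group, whose oxygen stands two bonds from C1. In the 3-nitrophenyl member, C1 carries a benzene ring directly through one ring carbon, and the nitro group sits on the ring at the meta position, its nitrogen four bonds from C1.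

Structures are not part of the comparison: reactants and products are those optimised at B3LYP-D3(BJ)/def2-SVP for both levels; the four reaction energies are electronic energies, computed for the gas phase; both reaction energies are defined alike: the difference between the separate, relaxed molecules of the two sides, with the left-hand side subtracted; lower means more negative or less positive, and a lower member is named only where the two differ by more than 1.0 kcal/mol.

The hydroxymethyl member's reaction energy at B3LYP-D3(BJ)/def2-SVP amounts to -47.6 kcal/mol, the 3-nitrophenyl member's to -46.4 kcal/mol; the difference comes to 1.2 kcal/mol, and the lower value belongs to the hydroxymethyl member.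

The hydroxymethyl member has a reaction energy of -39.5 kcal/mol at ωB97M-V/def2-TZVP, the 3-nitrophenyl member one of -38.3 kcal/mol; the difference comes to 1.2 kcal/mol, and the lower value belongs to the hydroxymethyl member.

Subtracting the hydroxymethyl member's reaction energy from the 3-nitrophenyl member's gives the energy of a formal exchange: the 3-nitrophenyl member's reaction forwards, the hydroxymethyl member's backwards.

On going from B3LYP-D3(BJ)/def2-SVP to ωB97M-V/def2-TZVP the reaction energy of the hydroxymethyl member shifts by +8.1 kcal/mol, the one of the 3-nitrophenyl member by +8.1 kcal/mol: the difference stays at +1.2 kcal/mol, the same to the tenth.

For 495 counted pairs from 378 reactions of the class, a pair's difference changes by a median of 0.8 kcal/mol, against 8.2 kcal/mol for a reaction energy alone, both as sizes; in eight pairs out of ten the change is 1.7 kcal/mol or less; 384 pairs can be ranked at B3LYP-D3(BJ)/def2-SVP, and at ωB97M-V/def2-TZVP the ranking is unchanged in 328, reversed in 3 and lost, as too close, in 53; this pair is one of the pairs counted for the class.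

For a pair of the class that was not counted, take the difference as it stands at B3LYP-D3(BJ)/def2-SVP and use that value at ωB97M-V/def2-TZVP: eight pairs out of ten stay within 1.7 kcal/mol; of the 384 ranked pairs the ranking survives in 328; single reaction energies are shifted at least twice as much, 8.2 kcal/mol against 0.8 kcal/mol in the median; the counts compare one setting with the other and give no verdict on either level.

In this pair the difference is the same to the tenth at both settings, within the rule's 1.7 kcal/mol; the hydroxymethyl member stays the lower member, at B3LYP-D3(BJ)/def2-SVP and at ωB97M-V/def2-TZVP.

How often such an estimate holds was counted on some computed cases of the class; for further cases it may hold less often.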